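In `CC(=O)[C:3]#[N+:2][N-:7]C`, an acetyl group sits on C3 and a methyl group on N7, with N2 between them. The partner `[CH:4]#[CH:9]` bears hydrogen on C4 and on C9 and nothing else. The step as drawn is `CC(=O)[C:3]#[N+:2][N-:7]C.[CH:4]#[CH:9]>>CC(=O)[c:3]1[n:2][n:7](C)[cH:9][cH:4]1`. The step drawn here, read from left to right, is a 1,3-dipolar cycloaddition of a nitrile imine to an alkyne. C3-C4 and N7-C9 are the new bonds. The product ring has five members.

What should the structures alone say about the energies? The forecaster reasoned that the acetyl group on C3 should stiffen the linear dipole against bending and nudge the barrier up. The forecaster expected the methyl group on N7 to matter little. It reasoned that acetylene should offer no strong electronic match. The forecaster argued that the cost of bending the dipole and distorting the alkyne should govern the barrier. It thought that this bending should be relatively cheap. For the reaction energy, the forecaster expected a negative value. It reasoned that two pi bonds, one of them in a high-energy dipole, should give way to two strong sigma bonds and an aromatic ring. The forecaster expected the lost conjugation between acetyl group and dipole to temper this a little.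

How high is the saddle point, then? For the numbers, what follows is electronic energy at ωB97M-V/def2-TZVP on geometries from B3LYP-D3(BJ)/def2-SVP in the gas phase wherever nothing else is named, with each barrier counted from the separated molecules. The calculation places the step at a barrier of 6.2 kcal/mol in electronic energy above the separated molecules at ωB97M-V/def2-TZVP//B3LYP-D3(BJ)/def2-SVP in the gas phase. On the height of this climb, the blind forecast of 13.0 kcal/mol for the barrier in electronic energy above the separated molecules at ωB97M-V/def2-TZVP//B3LYP-D3(BJ)/def2-SVP in the gas phase lies 6.8 kcal/mol over the calculated value.

Which number belongs to which kind of energy? Zero-point energy comes first, with a barrier of 6.9 kcal/mol in electronic energy with zero-point energy above the separated molecules at ωB97M-V/def2-TZVP//B3LYP-D3(BJ)/def2-SVP in the gas phase. Enthalpy brings a barrier of 6.2 kcal/mol in enthalpy above the separated molecules at ωB97M-V/def2-TZVP//B3LYP-D3(BJ)/def2-SVP in the gas phase. Free energy brings a barrier of 16.5 kcal/mol in free energy (harmonic, 1 atm) above the separated molecules at ωB97M-V/def2-TZVP//B3LYP-D3(BJ)/def2-SVP in the gas phase. The treatment of low modes after Grimme gives each vibration an entropy between that of a harmonic oscillator and that of a free rotor, closer to the rotor the softer the vibration, while zero-point energy and enthalpy stay harmonic. This treatment yields a barrier of 16.7 kcal/mol in free energy (low modes after Grimme, 1 atm) above the separated molecules at ωB97M-V/def2-TZVP//B3LYP-D3(BJ)/def2-SVP in the gas phase. The other standard state brings a barrier of 14.6 kcal/mol in free energy (harmonic, 1 M) above the separated molecules at ωB97M-V/def2-TZVP//B3LYP-D3(BJ)/def2-SVP in the gas phase. With both choices made, the figure is a barrier of 14.8 kcal/mol in free energy (low modes after Grimme, 1 M) above the separated molecules at ωB97M-V/def2-TZVP//B3LYP-D3(BJ)/def2-SVP in the gas phase.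

From where is the climb counted? The two partners also form a complex at the reactant end of the path. That starting point yields a barrier of 9.5 kcal/mol in electronic energy above the complex of the two partners at ωB97M-V/def2-TZVP//B3LYP-D3(BJ)/def2-SVP in the gas phase. The free-energy counterpart is a barrier of 11.8 kcal/mol in free energy (harmonic, 1 M) above the complex of the two partners at ωB97M-V/def2-TZVP//B3LYP-D3(BJ)/def2-SVP in the gas phase. The geometry method offers the same comparison of the two starting points. There, counted from the complex of the two partners the barrier in electronic energy at B3LYP-D3(BJ)/def2-SVP in the gas phase is 5.8 kcal/mol higher than counted from the separated molecules. The depth of the complex is no sharp number here: in a double-zeta basis close partners borrow each other's basis functions, and that lowers both the complex and the transition state by a few kcal/mol against the separated molecules.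

Where does the step lead? The calculation arrives at a -117.5 kcal/mol reaction energy in electronic energy between the separate, relaxed molecules of the two sides at ωB97M-V/def2-TZVP//B3LYP-D3(BJ)/def2-SVP in the gas phase. The blind forecast of -73.0 kcal/mol for the reaction energy in electronic energy between the separate, relaxed molecules of the two sides at ωB97M-V/def2-TZVP//B3LYP-D3(BJ)/def2-SVP in the gas phase lies 44.5 kcal/mol over the calculated value. The path itself has a -114.2 kcal/mol reaction energy in electronic energy between the minima at the two ends of the path at ωB97M-V/def2-TZVP//B3LYP-D3(BJ)/def2-SVP in the gas phase. Its counterpart is a -110.2 kcal/mol reaction energy in electronic energy between the minima at the two ends of the path at B3LYP-D3(BJ)/def2-SVP in the gas phase.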